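`[Au+:5]<-1(<-[P:1](C(C)(C)C)(C)C(C)(C)C)<-[C:3](#[C:2]1c1c(c(ccc1)Nc1cc(Cl)c(cc1)C(=O)c1c(C)cccc1)[NH2:4])C`

Look first at what sits next to Au5: a phosphine through P1 and an alkyne through C2 and C3, with a methyl group on C3 and an aryl ring on C2. `[Au+:5]<-1(<-[P:1](C(C)(C)C)(C)C(C)(C)C)<-[C:3](#[C:2]1c1c(c(ccc1)Nc1cc(Cl)c(cc1)C(=O)c1c(C)cccc1)[NH2:4])C>>[Au:5]([C:2]1c2c([NH2+:4][C:3]=1C)c(Nc1ccc(C(c3c(C)cccc3)=O)c(c1)Cl)ccc2)<-[P:1](C)(C(C)(C)C)C(C)(C)C`. An arrow marks a ligand atom that lends electrons to the metal, and neighbouring carbons with arrows are held side-on as one unit. In the starting complex Au5 holds di-tert-butylmethylphosphine. Both energies and geometries were produced by a neural network potential named OrbMol v2. Now follow the aryl ring away from C2. The ring carbon next to the one on C2 holds the amino group with N4, and the ring carbon after that holds a secondary amine whose nitrogen leads to a chlorinated aryl ketone. What happens here is the attack of an ortho heteroatom on an aryl alkyne bound to gold. As drawn, C3-N4 forms while Au5-C3 breaks. At the end Au5 sits on C2, and C2 and C3 belong to a new ring, an indole frame fused to the aryl ring, with two hydrogens on N4. The methyl group stays on C3, the phosphine stays on Au5, and the aryl ketone arm stays as drawn. The system is a cation with one charge, treated without a counterion.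

The drawing leaves the path between these forms open, and you can put that as questions. How far has N4 come towards C3 when the top is reached? At the transition state C3-N4 is 2.32 Å, at the end 1.51 Å. How does gold part from C3? Au5-C3 passes from 2.28 Å through 2.70 Å at the transition state to 3.06 Å. What does gold do on C2 meanwhile? Au5-C2 passes from 2.32 Å through 2.11 Å at the saddle to 2.07 Å. And the alkyne carbons themselves? C2-C3 moves from 1.23 Å through 1.26 Å in the transition structure to 1.34 Å. Which angle tells you that gold slides onto C2? At the start the angle Au5-C2-C3 is 73°, at the saddle point 104°, at the end 127°. Does the phosphine take part? At the start Au5-P1 is 2.31 Å, at the saddle point 2.31 Å, at the end 2.32 Å. The angle P1-Au5-C2 is 176° at the saddle point and 179° at the end.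

Now turn to the energies. OrbMol v2 was fitted to ωB97M-V/def2-TZVPD; a small network taught at this level on like steps corrected its electronic energies. The electronic energies hold no zero-point energy. The zero is the first minimum, with gas-phase electronic energy, where nothing else is named. How tall is this step? You climb a barrier that comes to 15.9 kcal/mol in electronic energy. The barrier comes from a single initial conformer. And where do you land? Counted from the start, the final form is 7.3 kcal/mol lower in electronic energy. From there the indole form faces a barrier of 23.2 kcal/mol in electronic energy for the way back. What about free energy? Here you read 15.6 kcal/mol as the free energy of activation at 298 K and one atmosphere (low modes after Grimme). Thermal terms stem from the potential without the correction. And the overall balance? In free energy at 298 K, end minus start is -3.9 kcal/mol.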